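Start with the groups at the reacting atoms, which you can read straight off the drawing: `COC(=O)C[C:7]#[N+:6][CH-:3]/[CH:8]=[N:4]/C>>COC(=O)C[c:7]1[n:4](C)[cH:8][cH:3][n:6]1`. The step drawn here, read from left to right, is a ring closure of a C-imidoyl nitrile ylide to an imidazole.

What do you find on the left? You find one open chain. C7 carries a methylene group, and that methylene is attached to a methyl ester. C7 is triple-bonded to N6, which bears the formal plus charge. N6 is bonded to C3, a carbon with one hydrogen and the formal minus charge. C3 is bonded to C8, which also has one hydrogen, and C8 is double-bonded to N4, which carries a methyl group.

And on the right? There you have a neutral imidazole, a five-membered ring with two nitrogens and no formal charges.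

Which bond is new? It is C7-N4, which joins the two ends of the chain and closes the ring. C7 now stands between N4 and N6, and N4 has three carbon partners. Which bond is gone? None is. In the drawing with localised bonds, C7-N6 drops to a double bond, C3-C8 rises to a double bond, and C8-N4 drops to a single bond.

The comparison is of electronic energies in the gas phase; each reaction energy is taken between the reactant and the product, each at its lowest located minimum; the two levels differ in how the energy is computed, not in the structures: the geometries are those of B3LYP-D3(BJ)/def2-SVP. From B3LYP-D3(BJ)/def2-SVP to ωB97M-V/def2-TZVP this step's reaction energy goes from -61.3 kcal/mol to -68.4 kcal/mol, a shift of -7.1 kcal/mol. Among the 77 steps counted for this class, shifts run from -8.3 kcal/mol to -6.1 kcal/mol in eight cases of ten, with a median of -7.2 kcal/mol; this step is among those counted and lies inside that span. Given a further step of the class, its reaction energy at B3LYP-D3(BJ)/def2-SVP less 7.2 kcal/mol stands for the one at ωB97M-V/def2-TZVP, with a margin of 1.1 kcal/mol, as far as that span reaches from the median; such a margin covers the move from one level to the other and says nothing of the error left at the second. Worked on this step, -61.3 kcal/mol less 7.2 kcal/mol makes -68.5 kcal/mol, against -68.4 kcal/mol at ωB97M-V/def2-TZVP, 0.1 kcal/mol away, inside the margin; the rule aside, 7.1 kcal/mol separates the value at B3LYP-D3(BJ)/def2-SVP from the value at ωB97M-V/def2-TZVP.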